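`Fc1ccc([N+:11]#[C-:7])cc1.CS[c:6]1[n:1][n:5][c:10](SC)[n:9][n:2]1`

I start with the drawing. The tetrazine ring has six atoms. C6 and C10 are its two carbons, and each carries a methylsulfanyl group. C6 is bonded to N1 and N2, and C10 is bonded to N5 and N9. N1 is bonded to N5, and N2 to N9. The isocyanide ends in C7, which is bonded to N11, and N11 carries a phenyl ring with fluorine para to it.

The reaction as drawn is `Fc1ccc([N+:11]#[C-:7])cc1.CS[c:6]1[n:1][n:5][c:10](SC)[n:9][n:2]1>>CS[C@:6]12/[C:7](=[N:11]\c3ccc(F)cc3)[C@:10](SC)([N:5]=[N:1]1)[N:9]=[N:2]2`.

As drawn, from left to right, this step is a [4+1] cycloaddition of an isocyanide to a 1,2,4,5-tetrazine.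

I read off the changes. C7-C6 forms, and C7-C10 forms. C7 becomes a one-atom bridge between C6 and C10, and its triple bond to N11 drops to a double bond in the product. C6-N1 and C6-N2 drop to single bonds, and so do N9-C10 and C10-N5. N2-N9 and N5-N1 rise to double bonds.

How high is the saddle point on the way there? And when I say "the barrier", which number do I mean? I fix a reference before I answer. Energies are given in electronic energy at ωB97M-V/def2-TZVP//B3LYP-D3(BJ)/def2-SVP in the gas phase and a barrier is counted from the separated molecules, unless something else is named.

On that footing, the step has a 19.3 kcal/mol barrier at ωB97M-V/def2-TZVP//B3LYP-D3(BJ)/def2-SVP in the gas phase, in electronic energy, above the separated molecules. I add zero-point energy and write down a 19.9 kcal/mol barrier at ωB97M-V/def2-TZVP//B3LYP-D3(BJ)/def2-SVP in the gas phase, in electronic energy with zero-point energy, above the separated molecules. Enthalpy is my next kind of energy, and here the calculation gives a 19.7 kcal/mol barrier at ωB97M-V/def2-TZVP//B3LYP-D3(BJ)/def2-SVP in the gas phase, in enthalpy, above the separated molecules. Then I move to free energy, where the same saddle point carries a 31.2 kcal/mol barrier at ωB97M-V/def2-TZVP//B3LYP-D3(BJ)/def2-SVP in the gas phase, in free energy (harmonic, 1 atm), above the separated molecules.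

In the treatment after Grimme, each vibration's entropy lies between that of a harmonic oscillator and that of a free rotor, and the softer the vibration, the closer to the rotor, while zero-point energy and enthalpy stay harmonic. With this treatment I have a 33.2 kcal/mol barrier at ωB97M-V/def2-TZVP//B3LYP-D3(BJ)/def2-SVP in the gas phase, in free energy (low modes after Grimme, 1 atm), above the separated molecules.

The standard state is my last switch, and I apply it to both free energies. The harmonic treatment comes out as a 29.3 kcal/mol barrier at ωB97M-V/def2-TZVP//B3LYP-D3(BJ)/def2-SVP in the gas phase, in free energy (harmonic, 1 M), above the separated molecules. The treatment after Grimme comes out as a 31.3 kcal/mol barrier at ωB97M-V/def2-TZVP//B3LYP-D3(BJ)/def2-SVP in the gas phase, in free energy (low modes after Grimme, 1 M), above the separated molecules.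

That settles the saddle point, and I turn to where the step leads. The step ends with a reaction energy of 13.0 kcal/mol at B3LYP-D3(BJ)/def2-SVP in the gas phase, in electronic energy, between the minima at the two ends of the path. It also carries a reaction energy of 6.9 kcal/mol at ωB97M-V/def2-TZVP//B3LYP-D3(BJ)/def2-SVP in the gas phase, in electronic energy, between the minima at the two ends of the path.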